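`C[C:3]1=[C:2](Br)[CH2:6][S:7](=O)(=O)[CH2:4]1`

Let us start with what has to go: C6-S7 and C4-S7 break, and S7 leaves with its two oxygens as sulfur dioxide. On the carbon side, C6-C2 rises to a double bond, C3-C4 rises to a double bond, and C2-C3 drops to a single bond. Look at the drawing of `C[C:3]1=[C:2](Br)[CH2:6][S:7](=O)(=O)[CH2:4]1`. C2 carries the bromine, C3 carries the methyl group, and C6 and C4 are the two methylene carbons, each tied to S7. The five-membered ring opens, and what remains is `[CH2:4]=[C:3](C)[C:2](=[CH2:6])Br`, with C6 and C4 as its two methylene ends.

So we have two questions for the board. How high is the saddle point between these structures, and what does the step cost from end to end? And how far do those two numbers differ from level to level?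

The saddle point and the minima on both sides are optimised at B3LYP-D3(BJ)/def2-SVP, and every other level we take up is a single point on those geometries. What follows is electronic energy at B3LYP-D3(BJ)/def2-SVP in the gas phase wherever nothing else is named, with each barrier counted from the reactant at its lowest located minimum. The calculation finds a 21.7 kcal/mol barrier in electronic energy above the reactant at its lowest located minimum at B3LYP-D3(BJ)/def2-SVP in the gas phase. For the whole step we have a reaction energy in electronic energy between the separate, relaxed molecules of the two sides at B3LYP-D3(BJ)/def2-SVP in the gas phase that comes to 10.6 kcal/mol.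

Now we hold the geometries and change the level. Take the dispersion term away and we arrive at a 22.0 kcal/mol barrier in electronic energy above the reactant at its lowest located minimum at B3LYP/def2-SVP//B3LYP-D3(BJ)/def2-SVP in the gas phase. The two sides now stand at a reaction energy in electronic energy between the separate, relaxed molecules of the two sides at B3LYP/def2-SVP//B3LYP-D3(BJ)/def2-SVP in the gas phase that comes to 4.0 kcal/mol. At B3LYP-D3(BJ)/def2-SVP, in electronic energy, the D3(BJ) dispersion term moves the barrier, counted from the reactant at its lowest located minimum, by 0.2 kcal/mol, which counts as about the same.

Next we keep the basis set and turn to a different functional. What does the saddle point come to there? On those same geometries the calculation arrives at a 30.8 kcal/mol barrier in electronic energy above the reactant at its lowest located minimum at ωB97X-D/def2-SVP//B3LYP-D3(BJ)/def2-SVP in the gas phase. Across the whole step we find a reaction energy in electronic energy between the separate, relaxed molecules of the two sides at ωB97X-D/def2-SVP//B3LYP-D3(BJ)/def2-SVP in the gas phase that comes to 14.5 kcal/mol. Set against B3LYP-D3(BJ)/def2-SVP, ωB97X-D/def2-SVP//B3LYP-D3(BJ)/def2-SVP raises the barrier, counted from the reactant at its lowest located minimum, by 9.1 kcal/mol, both in electronic energy in the gas phase.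

Then we stay with that method and change the basis set. Here we write on the board a 36.5 kcal/mol barrier in electronic energy above the reactant at its lowest located minimum at ωB97X-D/def2-TZVP//B3LYP-D3(BJ)/def2-SVP in the gas phase. Beside it goes a reaction energy in electronic energy between the separate, relaxed molecules of the two sides at ωB97X-D/def2-TZVP//B3LYP-D3(BJ)/def2-SVP in the gas phase that comes to 20.1 kcal/mol. Set against B3LYP-D3(BJ)/def2-SVP, ωB97X-D/def2-TZVP//B3LYP-D3(BJ)/def2-SVP raises the barrier, counted from the reactant at its lowest located minimum, by 14.7 kcal/mol, both in electronic energy in the gas phase.

One stop remains, a further functional on this same basis set. The saddle point now carries a 35.8 kcal/mol barrier in electronic energy above the reactant at its lowest located minimum at ωB97M-V/def2-TZVP//B3LYP-D3(BJ)/def2-SVP in the gas phase. The two ends of the step give a reaction energy in electronic energy between the separate, relaxed molecules of the two sides at ωB97M-V/def2-TZVP//B3LYP-D3(BJ)/def2-SVP in the gas phase that comes to 19.5 kcal/mol. Set against B3LYP-D3(BJ)/def2-SVP, ωB97M-V/def2-TZVP//B3LYP-D3(BJ)/def2-SVP raises the barrier, counted from the reactant at its lowest located minimum, by 14.0 kcal/mol, both in electronic energy in the gas phase.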